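Notes to self on what "the barrier" of this cycloaddition means. Start with the drawn structures: `CC[N+:4](=[CH2:5])[O-:2].NC(=O)[CH:1]=[CH2:7]>>CC[N:4]1[CH2:5][C@@H:1](C(N)=O)[CH2:7][O:2]1`. In the dipole `CC[N+:4](=[CH2:5])[O-:2]`, N4 carries an ethyl group, a formal positive charge and the negatively charged O2, and it is doubly bonded to the unsubstituted methylene C5. In the alkene `NC(=O)[CH:1]=[CH2:7]`, C1 carries the primary amide group and C7 is a bare methylene end. C5-C1 forms and O2-C7 forms, so a five-membered ring closes in `CC[N:4]1[CH2:5][C@@H:1](C(N)=O)[CH2:7][O:2]1`, with the amide group on C1. The transition state is the exo one, with the amide carbonyl group s-trans to the C1-C7 double bond, and its reacting atoms form a ring of five.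

Before any numbers, the blind reasoning. The forecaster reasoned that additions of this kind to acrylic partners should have a middling climb, and it thought that gas-phase electronic energies would sit somewhat above what kinetics in a solvent would hint at. For the energy of reaction, the forecaster argued that trading two pi bonds for two sigma bonds in an easy ring should release a lot of energy. It reasoned that giving up the stabilisation of the dipole would take some of that back.

Convention for everything below: barriers are counted from the separated molecules; unless something else is named they are given in electronic energy, in the gas phase, at ωB97M-V/def2-TZVP//B3LYP-D3(BJ)/def2-SVP. For this saddle point the calculation gives a barrier of 9.9 kcal/mol in electronic energy above the separated molecules at ωB97M-V/def2-TZVP//B3LYP-D3(BJ)/def2-SVP in the gas phase. On the height of the climb: the blind forecast of 14.5 kcal/mol for the barrier in electronic energy above the separated molecules at ωB97M-V/def2-TZVP//B3LYP-D3(BJ)/def2-SVP in the gas phase came out 4.6 kcal/mol too high. The product side comes out with a reaction energy in electronic energy between the separate, relaxed molecules of the two sides at ωB97M-V/def2-TZVP//B3LYP-D3(BJ)/def2-SVP in the gas phase that comes to -35.6 kcal/mol. The blind forecast of -30.0 kcal/mol for the reaction energy in electronic energy between the separate, relaxed molecules of the two sides at ωB97M-V/def2-TZVP//B3LYP-D3(BJ)/def2-SVP in the gas phase came out 5.6 kcal/mol too high.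

Now the starting point of the count. The two partners also form a complex, and from that zero the same saddle point has a barrier of 17.2 kcal/mol in electronic energy above the complex of the two partners at ωB97M-V/def2-TZVP//B3LYP-D3(BJ)/def2-SVP in the gas phase. At the geometry's own level, counted from the complex of the two partners the barrier in electronic energy at B3LYP-D3(BJ)/def2-SVP in the gas phase is 10.9 kcal/mol higher than counted from the separated molecules. One caution: in a basis of this size each partner borrows the other's basis functions once the two are close, which lowers the complex and the transition state by a few kcal/mol against the separated molecules (basis-set superposition).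

Then the level of theory, with frozen geometries: keeping the structures of the saddle point and of the minima on both sides as B3LYP-D3(BJ)/def2-SVP gave them, the barrier in electronic energy above the separated molecules in the gas phase is 5.7 kcal/mol at B3LYP-D3(BJ)/def2-SVP, 5.0 kcal/mol at B3LYP-D3(BJ)/6-31G(d), 10.1 kcal/mol at ωB97X-D/6-311+G(d,p) and 9.9 kcal/mol at ωB97M-V/def2-TZVP. As shifts against the geometry's own level, going from B3LYP-D3(BJ)/def2-SVP to B3LYP-D3(BJ)/6-31G(d)//B3LYP-D3(BJ)/def2-SVP, in electronic energy in the gas phase, moves the barrier, counted from the separated molecules, by 0.7 kcal/mol, which counts as about the same. For the other functional, going from B3LYP-D3(BJ)/def2-SVP to ωB97X-D/6-311+G(d,p)//B3LYP-D3(BJ)/def2-SVP, in electronic energy in the gas phase, raises the barrier, counted from the separated molecules, by 4.5 kcal/mol.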